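The bonds to be made and broken in `COC(=O)c1ccc([C@@H:7]2[CH:9]=[CH:5][S:4]2)cc1>>COC(=O)c1ccc(/[CH:7]=[CH:9]/[CH:5]=[S:4])cc1` are named here by the atom labels S4, C5, C7 and C9. The step drawn here, read from left to right, is a four-electron ring opening of a 2H-thiete.

S4-C7 breaks, and it is the one connection between atoms that is lost; the drawing has no new connection between atoms that stand apart on the left. S4-C5 rises to a double bond. C9-C7 rises to a double bond. C5-C9 drops to a single bond.

The molecule on the left is a four-membered ring of one sulfur atom and three carbon atoms, with one double bond in the ring and a benzene ring on its saturated carbon. That benzene ring carries a methyl ester group at the para position. The molecule on the right is an open chain: a thioaldehyde linked through a carbon-carbon double bond to the same benzene ring.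

One neutral molecule stands on each side, and the two are isomers. On the left, C7 bears the aryl group and one hydrogen and is a stereocentre of defined configuration; on the right, it is an alkene carbon and the molecule has no stereocentre. C9-C7 is drawn trans, with the aryl group and C5 on opposite sides. S4 ends the chain as a terminal sulfur, and C5 bears one hydrogen.

The geometries, the harmonic frequencies and the energies all come from one level, B3LYP-D3(BJ)/def2-SVP in the gas phase; both reaction energies are differences between the reactant and the product, each at its lowest located minimum, product side less reactant side; the class is one in which one molecule becomes another; 298.15 K, every species an ideal gas at 1 atm; the entropy term means minus the temperature times the entropy of the product side less that of the reactant side, so lost entropy shows as a plus. This step has an electronic reaction energy of -14.3 kcal/mol; in free energy it stands at -14.7 kcal/mol: a correction of -0.4 kcal/mol. -0.8 kcal/mol is the entropy term by itself: with the count of molecules unchanged, translation carries over and rotation nearly so; beside the entropy term stands +0.4 kcal/mol of zero-point energy and thermal enthalpy. Over all 17,607 computed steps in which one molecule becomes another, whatever their class, none larger than 26 non-hydrogen atoms, the correction has a median of +0.1 kcal/mol, and four in five lie between -1.6 kcal/mol and +3.1 kcal/mol; for any such step of a class not counted here the rule by the count of molecules lets the electronic reaction energy stand as the estimate; margin 3.0 kcal/mol. Narrowed to this class (106 counted steps) the median correction is -1.0 kcal/mol and four in five fall between -1.6 kcal/mol and -0.2 kcal/mol; this step's own correction lies inside that range. The class's own rule puts the reaction energy in free energy of a further step of the class at its electronic reaction energy less 1.0 kcal/mol, margin 0.8 kcal/mol, that range's farthest reach from its median, which covers at least four in five of the counted steps; it is the correction's spread that the margin measures: how accurate the reaction energy is at this level is another matter; a class whose margin is over half of its median (0.8 kcal/mol on 1.0 kcal/mol) settles the correction's sign in four cases of five and leaves its size between -1.6 kcal/mol and -0.2 kcal/mol: the sign carries over, the amount does not. On this step the rule by the count of molecules adds nothing: -14.3 kcal/mol against -14.7 kcal/mol computed, 0.4 kcal/mol apart, inside the count's margin of 3.0 kcal/mol. By the class's rule the estimate is -14.3 kcal/mol less 1.0 kcal/mol, or -15.3 kcal/mol: a gap of 0.6 kcal/mol to the computed -14.7 kcal/mol, inside that rule's margin of 0.8 kcal/mol; the nearer estimate is the one by the count of molecules. B3LYP-D3(BJ)/def2-SVP puts this step's electronic reaction energy too low: on the same geometries ωB97M-V/def2-TZVP gives -6.6 kcal/mol.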